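`CC/[CH:8]=[CH:6]/[CH+][C:5](c1ccccc1)=[CH2:4]`

An ethyl group sits on C8 and a phenyl group on C5 in the reaction `CC/[CH:8]=[CH:6]/[CH+][C:5](c1ccccc1)=[CH2:4]>>CC[C@H:8]1[CH2:4][C+:5](c2ccccc2)C=[CH:6]1`. The step drawn here, read from left to right, is a 4 pi electrocyclic ring closure of a pentadienyl cation. The reactant is an open chain of seven carbons with a phenyl substituent and a formal positive charge. Reading along the chain from the methyl carbon, there come a methylene carbon, C8, C6, an unlabelled methine carbon that bears the formal charge, C5 and C4. Two carbon-carbon double bonds flank the charged carbon: C6-C8 on one side and C4-C5 on the other. C6-C8 is drawn trans, with the ethyl group and the charged carbon on opposite sides of it. C8 carries one hydrogen besides the ethyl group, and C4 is a methylene end with two hydrogens. C5, next to C4, bears no hydrogen, and C6, next to C8, bears one. The termini of the five-carbon unit are C4 and C8, so these are the atoms that join. One new carbon-carbon bond forms, C4-C8. C4-C5 drops to a single bond, and so does C6-C8. The product holds a new five-membered carbocycle: C8 is now a stereocentre bearing the ethyl group and a hydrogen, C4 is a ring methylene, C5 bears the phenyl group and the formal positive charge, and the one ring double bond joins C6 to the formerly charged carbon. On geometries from B3LYP-D3(BJ)/def2-SVP throughout: electronic energies in the gas phase, with barriers from the reactant at its lowest located minimum. Between B3LYP-D3(BJ)/def2-SVP and ωB97M-V/def2-TZVP this step's barrier moves by -0.3 kcal/mol: from 7.9 kcal/mol to 7.6 kcal/mol. That move has a median of -2.1 kcal/mol in its class (188 steps computed alike) and runs from -4.1 kcal/mol to -0.4 kcal/mol in eight of ten: this step lies over the upper end of that span. The barrier at B3LYP-D3(BJ)/def2-SVP with the class's median added came within 2.0 kcal/mol of the barrier at ωB97M-V/def2-TZVP in eight of ten or more of these steps: allow for as much on a next step of the class. This step's own sum, 5.8 kcal/mol, misses its barrier at ωB97M-V/def2-TZVP by 1.8 kcal/mol: within the allowance; the allowance is the longer of the span's two sides, so a step beyond the span's nearer end can still lie within the allowance; taken as it is, the barrier at B3LYP-D3(BJ)/def2-SVP misses that at ωB97M-V/def2-TZVP by 0.3 kcal/mol; this step is one of the 188 steps counted.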